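`C/[CH:9]=[N+:1](/C)[O-:5].O=[N+]([O-])/[CH:8]=[CH:6]/C(F)(F)F`

Five atoms make up the ring in which the bonds change: C9, N1, O5, C8 and C6. I want them on the page at once, with the whole reaction as drawn: `C/[CH:9]=[N+:1](/C)[O-:5].O=[N+]([O-])/[CH:8]=[CH:6]/C(F)(F)F>>C[C@H:9]1[N:1](C)[O:5][C@@H:8]([N+](=O)[O-])[C@@H:6]1C(F)(F)F`. The step drawn here, read from left to right, is a 1,3-dipolar cycloaddition of a nitrone to an alkene.

Take the partners one at a time. The nitrone `C/[CH:9]=[N+:1](/C)[O-:5]` carries a methyl group on C9 and a second methyl group on N1; N1 bears the formal plus charge and O5 the formal minus charge. The alkene `O=[N+]([O-])/[CH:8]=[CH:6]/C(F)(F)F` has a nitro group on C8 and a trifluoromethyl group on C6, and each of those two carbons keeps one hydrogen. In the product `C[C@H:9]1[N:1](C)[O:5][C@@H:8]([N+](=O)[O-])[C@@H:6]1C(F)(F)F` all of these groups are still in place, now on a saturated ring: N1 holds O5, O5 holds C8, C8 holds C6, C6 holds C9, and C9 closes back to N1. The drawn product carries a set stereocentre at each of C9, C6 and C8.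

Reading across the arrow, two bonds form: C9-C6 and O5-C8. C9-N1 drops to a single bond. C6-C8 drops to a single bond. The path in the calculation is the exo one, judged by the nitro group.

For the numbers to come, bond orders are Wiberg bond orders in the IAO basis and charges are IAO charges. What I want from the calculation is plain: where the top of the path lies, how high it stands and how far the bond changes have come there. Unless something else is named, an energy here is an electronic energy at B3LYP-D3(BJ)/def2-SVP in the gas phase and a barrier is counted from the complex of the two partners.

Take the atom pairs C9, C6 and O5, C8: 24% of the way along the stretch of the path in which the bonds change, the electronic energy at B3LYP-D3(BJ)/def2-SVP in the gas phase lies 6.7 kcal/mol above the complex of the two partners; C9-C6 measures 2.45 Å (bond order 0.16), O5-C8 measures 2.30 Å (0.16).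

Where does the transition state lie? The transition state lies at 50% of the stretch of the path in which the bonds change. How high does it stand? The calculation puts the climb at a 10.3 kcal/mol barrier at B3LYP-D3(BJ)/def2-SVP in the gas phase, in electronic energy, above the complex of the two partners. Right beside it stands a 13.8 kcal/mol barrier at ωB97M-V/def2-TZVP//B3LYP-D3(BJ)/def2-SVP in the gas phase, in electronic energy, above the complex of the two partners.

How far have the bond changes come at that point? Judged by how far the bond changes have come at the transition state, 39% on average (under 40% early, over 60% late), the transition state is early; the per cent of the stretch says where it lies on the way, which is another measure. The path runs in one stage.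

Past the transition state, C9-C6 and O5-C8 are the bonds to read again: 97% of the way along the stretch of the path in which the bonds change, the electronic energy at B3LYP-D3(BJ)/def2-SVP in the gas phase lies 13.1 kcal/mol below the complex of the two partners; C9-C6 measures 1.61 Å (bond order 0.91), O5-C8 measures 1.53 Å (0.90). The path goes on beyond the point at 97% of that stretch: the energy there is still 7.4 kcal/mol above the minimum at the product end of the path. The step as a whole carries a -20.5 kcal/mol reaction energy at B3LYP-D3(BJ)/def2-SVP in the gas phase, in electronic energy, between the minima at the two ends of the path.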